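Which bonds have to be made and broken here: `C[S@:8](=O)[O:3][CH2:5][C:1]#[C:4]c1ccoc1>>C[S@:8](=O)(=[O:3])[C:4](c1ccoc1)=[C:1]=[CH2:5]`? The step drawn here, read from left to right, is a [2,3] rearrangement of a propargyl sulfinate to an allenyl sulfone. C4-S8 forms and C5-O3 breaks. What do you find in the reactant? Read it from the sulfur: S8 carries a methyl group, a doubly bonded oxygen and O3, and O3 is joined to the methylene carbon C5. C5 is bonded to C1, and C1 is joined to C4 by a triple bond. C4 bears a furan ring, attached through a ring carbon that has no bond to the ring oxygen. And the product? Here S8 holds the methyl group, C4 and two doubly bonded oxygens, O3 among them. C1-C5 rises to a double bond, and O3-S8 rises to a double bond. C4-C1, drawn triple in the reactant, is drawn double in the product. You now have C1 as the middle carbon of an allene, with the methylene carbon C5 at one end and C4, bearing the sulfur and the furan ring, at the other. What do the reacting atoms form at the saddle point? They form a ring of five atoms: S8, O3, C5, C1 and C4. The barriers told here are electronic energies, all at B3LYP-D3(BJ)/def2-SVP; the zero of every barrier is the reactant at its lowest located minimum; a solvent model enters by single points alone, on the geometries optimised in the gas phase. This step has a barrier of 35.0 kcal/mol in the gas phase and one of 34.2 kcal/mol in a conductor-like polarizable continuum model of toluene: a change of -0.8 kcal/mol. In the class as counted, 79 steps, a median shift of -1.0 kcal/mol is found, and a span of -1.6 kcal/mol to -0.7 kcal/mol for eight of ten; this step, itself counted, lies within that span. Where a further step of this class comes in, take 1.0 kcal/mol off its barrier in the gas phase to estimate the one in the conductor-like model of toluene, the margin being 0.6 kcal/mol, the span's greatest distance from the median; what the margin covers is the shift's spread among the counted steps, not a model's error; the margin of this class is larger than half of its median shift (0.6 kcal/mol against 1.0 kcal/mol): in eight of ten counted steps the barrier shifts the same way, by -1.6 kcal/mol at one end and -0.7 kcal/mol at the other. Taking this step as the case, 35.0 kcal/mol less 1.0 kcal/mol is 34.0 kcal/mol, beside 34.2 kcal/mol computed in the conductor-like model of toluene, a distance of 0.2 kcal/mol, inside the margin; the barrier in the gas phase, left as it is, lies 0.8 kcal/mol from the value computed in the conductor-like model of toluene.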